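The bonds to be made and broken are read from the reaction as drawn, `C[CH:5]=[N+:6]=[N-:2].CCC[C:8]#[N:7]>>CCC[C:8]1=[N:7][N:2]=[N:6][C@@H:5]1C`.

The step drawn here, read from left to right, is a 1,3-dipolar cycloaddition of a diazo compound to a nitrile.

Two bonds have to be made, C5-C8 and N2-N7, and no bond breaks outright: the other changes are changes of bond order between atoms that stay joined. The diazo compound `C[CH:5]=[N+:6]=[N-:2]` supplies a chain of three reacting atoms, C5, N6 and N2. C5 carries a methyl group and one hydrogen and is double-bonded to N6. N6 bears the formal positive charge, and the terminal atom N2 bears the formal negative charge. The nitrile `CCC[C:8]#[N:7]` supplies two reacting atoms, C8 and N7, joined by a triple bond. C8 carries an unbranched propyl group, and N7 carries no substituent. The new bond C5-C8 joins the carbon of the diazo compound to the nitrile carbon, and the new bond N2-N7 joins the terminal nitrogen of the diazo compound to the nitrile nitrogen. C5-N6 drops to a single bond, and C8-N7 drops to a double bond. N6-N2 is drawn as a double bond on both sides of the arrow. The methyl group, the propyl group and the hydrogen on C5 are attached through bonds that stay out of the list of changes. At the saddle point the reacting atoms form a ring of five atoms, in the sequence C5, N6, N2, N7, C8.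

New in the product `CCC[C:8]1=[N:7][N:2]=[N:6][C@@H:5]1C` is an uncharged ring closed by C5-C8 and N2-N7. C5 now bears four different substituents, hydrogen, methyl, N6 and C8, and is a stereocentre drawn in one configuration, while C8 bears the propyl group and its double bond to N7.

B3LYP-D3(BJ)/def2-SVP for energies, geometries and harmonic frequencies alike, ideal gases at 298.15 K and 1 atm each; in this class two molecules meet at the saddle point, and barriers count from the separated molecules.

From electronic to Gibbs free energy a barrier adds three changes: zero-point energy, thermal enthalpy, and entropy times minus the temperature.

In electronic energy 17.4 kcal/mol, in free energy 31.0 kcal/mol: this reaction's correction comes to +13.6 kcal/mol.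

Two molecules become one unit at the saddle point, so free motion turns into vibration: the entropy term alone comes to +13.0 kcal/mol.

Over 47 counted reactions of the class: a median of +13.9 kcal/mol, +12.7 kcal/mol to +14.6 kcal/mol for four in five; here it lies inside that range.

Adding 13.9 kcal/mol to the electronic barrier of each of these reactions gave the one in free energy to within 1.2 kcal/mol in at least four cases in five: the margin to keep.

For this reaction the sum is 31.3 kcal/mol, the computed barrier 31.0 kcal/mol: a gap of 0.3 kcal/mol, inside the margin.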